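Start with the groups on and next to the reacting carbons in `C/[CH:6]=[CH:4]/[CH:2]=[CH2:1].O=[N+]([O-])[C:7]#[C:3]C(F)(F)F>>C[C@@H:6]1[CH:4]=[CH:2][CH2:1][C:7]([N+](=O)[O-])=[C:3]1C(F)(F)F`. As drawn, from left to right, this step is a Diels-Alder reaction with an alkyne as the dienophile.

The first molecule is an open-chain diene of five carbons. C1 is its bare methylene end, C6 is the other end and carries a methyl group, and the inner carbons C2 and C4 have one hydrogen each. The second molecule is a short alkyne with a group on each end of its triple bond: C7 bears a nitro group and C3 bears a trifluoromethyl group, and neither carbon has a hydrogen. The product is one molecule, a six-membered carbon ring with two double bonds. Two bonds are new on the product side. C1-C7 forms, tying the methylene end to the carbon with the nitro group. C6-C3 forms, tying the carbon with the methyl group to the carbon with the trifluoromethyl group. No pair of atoms comes apart. C1-C2 drops to a single bond, C4-C6 drops to a single bond, and C2-C4 rises to a double bond. C7-C3 drops to a double bond. C6 now holds four different groups and is drawn as one stereoisomer.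

Electronic energies in the gas phase are used throughout; both levels are run on one set of geometries, from B3LYP-D3(BJ)/def2-SVP; a reaction energy is the difference between the separate, relaxed molecules of the two sides. This step's reaction energy is -84.7 kcal/mol at B3LYP-D3(BJ)/def2-SVP and -75.5 kcal/mol at B3LYP-D3(BJ)/def2-TZVP; the shift is +9.2 kcal/mol. Within the class, over 393 counted steps, shifts run from +5.3 kcal/mol to +9.3 kcal/mol in eight cases of ten, with a median of +7.1 kcal/mol; among those counted, this step lies inside that span. With a further step of this class in hand, the reaction energy at B3LYP-D3(BJ)/def2-TZVP is estimated as the one at B3LYP-D3(BJ)/def2-SVP plus 7.1 kcal/mol, allowing 2.2 kcal/mol, as far as that span reaches from the median; the margin is on the shift between the two levels alone, not on how accurate either level is. On this step: -84.7 kcal/mol plus 7.1 kcal/mol gives -77.6 kcal/mol; the value computed at B3LYP-D3(BJ)/def2-TZVP is -75.5 kcal/mol, a gap of 2.1 kcal/mol, inside the margin; the rule aside, 9.2 kcal/mol separates the value at B3LYP-D3(BJ)/def2-SVP from the value at B3LYP-D3(BJ)/def2-TZVP.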